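`[CH:2](CN(c1[c:8]c(cc(c1)-n1c(cc(C)c2c1nc(nc2)Nc1ccc(N2CCN(C)CC2)cc1OC)=O)C(C)C)C(C=C)=O)=[CH2:3]`

The radical carbon C8 lies in the aromatic ring between two substituted ring carbons: one carries the isopropyl group, the other an amide nitrogen. That nitrogen bears an acryloyl group and an allyl group, whose terminal methylene carbon C3 is doubly bonded to C2. A fused bicyclic heterocycle, joined through one of its ring nitrogens, stands on the same aromatic ring. The reaction as drawn is `[CH:2](CN(c1[c:8]c(cc(c1)-n1c(cc(C)c2c1nc(nc2)Nc1ccc(N2CCN(C)CC2)cc1OC)=O)C(C)C)C(C=C)=O)=[CH2:3]>>c1(N2CCN(C)CC2)ccc(Nc2nc3n(c(=O)cc(c3cn2)C)-c2cc(C(C)C)[c:8]3[CH2:3][CH:2]CN(c3c2)C(=O)C=C)c(c1)OC`.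

Read left to right, the step is a six-membered ring closure by an aryl radical on an allyl group.

Which bonds have to change? C3-C8 forms, and C3-C2 drops to a single bond. In the product C2 is the radical centre, and the acryloyl group stays on the nitrogen, which is now a ring member.

How far apart are C3 and C8 at the transition state, and how much of the double bond between C3 and C2 has gone there? The computed geometry has C3-C8 measuring 2.32 Å at the saddle point and C3-C2 at 1.35 Å at the saddle.

What do the two outer structures offer for comparison? The double bond of the reactant appears as C3-C2 at 1.32 Å at the reactant end. The new ring carries C3-C8 at 1.51 Å in the path's last minimum, beside C3-C2 of length 1.49 Å at the path's product end.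

How high is the barrier to this closure, and where does the step finish? For the energies, gas-phase electronic energy is meant, measured from the minimum on the reactant side. A neural network potential named OrbMol v2 supplied both geometries and energies. The computation gives a barrier of 4.0 kcal/mol. The step finishes with a -39.7 kcal/mol reaction energy between the minima at either end. The barrier rests on one starting conformer. The potential imitates ωB97M-V in def2-TZVPD.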